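The question is how high the barrier of the step `[NH:6]=[CH2:4].N[C:1](=O)[OH:2]>>N[C:1](=O)[NH:6][CH2:4][OH:2]` stands at each of three levels of theory, and how far the numbers lie apart.

The ring of four atoms at the saddle point is made up of C1, O2, C4 and N6, and every bond that changes lies inside it. On the left of the arrow, O2 is bonded to C1 and N6 is doubly bonded to C4. On the right, N6 is bonded to C1 and O2 is bonded to C4. N6-C1 forms and C4-O2 forms in the same step, while C1-O2 breaks and C4-N6 drops to a single bond. The amino group and the carbonyl oxygen on C1 appear on both sides of the arrow, and O2 and N6 each keep their hydrogen.

The structures of the saddle point and of the minima on both sides were optimised at B3LYP-D3(BJ)/def2-SVP in the gas phase. Each other level is a single point on those structures. Two questions stand open. What barrier does each level give for this step? How far does each single point lie from the level of the geometry?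

As a convention, energies are given in electronic energy at B3LYP-D3(BJ)/def2-SVP in the gas phase, unless something else is named, and a barrier is counted from the separated molecules. The optimisation level assigns the step a 50.3 kcal/mol barrier in electronic energy above the separated molecules at B3LYP-D3(BJ)/def2-SVP in the gas phase. A single point on those structures gives a 55.0 kcal/mol barrier in electronic energy above the separated molecules at M06-2X/def2-TZVP//B3LYP-D3(BJ)/def2-SVP in the gas phase. The remaining single point gives a 52.6 kcal/mol barrier in electronic energy above the separated molecules at ωB97M-V/def2-TZVP//B3LYP-D3(BJ)/def2-SVP in the gas phase.

Each single point can now be set beside the level of the geometry, in the same order. Set against B3LYP-D3(BJ)/def2-SVP, M06-2X/def2-TZVP//B3LYP-D3(BJ)/def2-SVP raises the barrier, counted from the separated molecules, by 4.7 kcal/mol, both in electronic energy in the gas phase. For the remaining level, set against B3LYP-D3(BJ)/def2-SVP, ωB97M-V/def2-TZVP//B3LYP-D3(BJ)/def2-SVP raises the barrier, counted from the separated molecules, by 2.4 kcal/mol, both in electronic energy in the gas phase.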